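Question: how does the four-membered ring of `O=C1CC(O)O1` come apart into `O=CO` and `C=C=O`, where does the transition state lie on the path, and how high is the barrier?

Read the structure as drawn, `O=[C:5]1[O:9][CH:6](O)[CH2:8]1`. The ring has four atoms: C5, O9, C6 and C8. C5 is a carbonyl carbon, with its own oxygen outside the ring, and it is bonded to the ring oxygen O9 and to the methylene carbon C8. C6 carries a hydroxyl group and one hydrogen, and it sits between O9 and C8. Two ring bonds are on opposite sides of the ring. C6-C8 breaks. C5-O9 breaks. The pair C5 and C8 leaves as one product, in which C8-C5 rises to a double bond. The pair C6 and O9 leaves as the other, in which C6-O9 rises to a double bond, with the hydroxyl group still on C6. The four reacting atoms make up the ring of the transition state.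

What would one expect from these groups alone? The forecaster reasoned that a stretching C6-C8 would put positive charge on C6, where the lone pairs of two oxygen atoms could share it. It reasoned that the negative charge left on C8 would spread toward the carbonyl oxygen on C5. To the forecaster, opening C5-O9 at the outset would leave poorly stabilised fragments, so C6-C8 was expected to change before C5-O9. The forecaster pictured the path as running in two stages, with the carbon-carbon bond expected to part and the acyl-oxygen bond expected to give way afterwards. The forecaster judged that the transition state would be central, since one bond would be advanced and the other would hold back. For the barrier, the forecaster thought that the opening of a small ring and the hydroxyl group would help, while the exchange of two sigma bonds for two pi bonds would stay costly.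

Now the path itself, from the reactant end. Two conventions apply throughout: energies are given in electronic energy at B3LYP-D3(BJ)/def2-SVP in the gas phase, unless something else is named, and a barrier is counted from the minimum at the reactant end of the path, and the bond orders are of Wiberg's kind, in the IAO basis. Look at the two ring bonds at the start of the stretch: 2% into the stretch of the path in which the bonds change, the electronic energy at B3LYP-D3(BJ)/def2-SVP in the gas phase stands at 10.8 kcal/mol above the minimum at the reactant end of the path; C6-C8 is 1.62 Å long (bond order 0.92), C5-O9 is 1.39 Å long (0.98). The next thing to look for is the top of the profile. The calculation places it plainly: the transition state comes at 52% of the stretch of the path in which the bonds change. On its position: the blind forecast that the transition state would be central holds: judged by how far the bond changes have come, the transition state is central. The climb to that point comes out as a 40.2 kcal/mol barrier in electronic energy above the minimum at the reactant end of the path at B3LYP-D3(BJ)/def2-SVP in the gas phase. A single-point energy on the same geometry gives a 44.8 kcal/mol barrier in electronic energy above the minimum at the reactant end of the path at ωB97M-V/def2-TZVP//B3LYP-D3(BJ)/def2-SVP in the gas phase. On the height: the blind forecast of 42.0 kcal/mol for the barrier in electronic energy above the minimum at the reactant end of the path at B3LYP-D3(BJ)/def2-SVP in the gas phase came out 1.8 kcal/mol too high, which counts as a hit.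

Beyond the top, look at the same two bonds again at the product end of the stretch, where the two fragments stand apart: 97% into the stretch of the path in which the bonds change, the electronic energy at B3LYP-D3(BJ)/def2-SVP in the gas phase stands at 22.4 kcal/mol above the minimum at the reactant end of the path; C6-C8 is 2.63 Å long (bond order 0.03), C5-O9 is 2.17 Å long (0.10).

What remains is how the two breaking bonds share the path. The calculation marks each bond's midpoint: C6-C8 is half changed at 44% of the stretch of the path in which the bonds change, and C5-O9 is half changed at 54% of that stretch. On the sequence: the blind forecast that C6-C8 would change before C5-O9 along the path has the numbers leaning in its favour: they put C6-C8 ahead, though not by enough on every measure for a firm call. On the shape of the path: the forecast that the path would run in two stages does not hold: along the path the bonds change in one stage.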